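For the reaction `C(/c1[c:8](c2c(oc1=O)cccc2)[O-:9])=C\C(=O)N1CCC=CC1=O.[CH3:2][Br:1]>>C(/C(=O)N1CCC=CC1=O)=C\c1c(oc2ccccc2[c:8]1[O:9][CH3:2])=O.[Br-:1]` the forecaster pictured a single backside displacement at the methyl carbon C2, with O9 as the attacking atom and Br1 leaving from the opposite side. The drawing shows a halide displacement at carbon by an aryloxide. In the substrate the formal negative charge stands on O9, which is bonded to C8 of the ring, and bromomethane carries Br1 on C2. As drawn, O9-C2 forms and C2-Br1 breaks, and bromide remains beside the product.

The forecaster judged that the unencumbered methyl carbon would add little to the barrier. It reasoned that the weak nucleophile would be the main factor. The forecaster argued that the charge on O9 would be spread through C8 into the ring lactone carbonyl and, mistakenly, into the fused benzene ring, which is cross-conjugated and cannot take the charge by resonance. That charge should also spread along the vinyl bridge into the acyl imide carbonyl groups, though counting both was probably a mistake, as resonance carries it only to the nearer one. The anion should therefore behave like the anion of a fairly strong acid. The forecaster thought that this anion would be only slightly more basic than bromide. The driving force should therefore be small. Much of the stabilization of the spread charge should also be lost once O9 donates electron density to C2. The forecaster concluded that the barrier should lie above that of a localized oxygen anion and somewhat above that of phenoxide. A weak nucleophile and a small driving force should give a transition state that is fairly central to somewhat late. C2-Br1 should be clearly stretched beyond its length in bromomethane. The forecaster assumed that O9-C2 would remain clearly longer than in the product. It reasoned that a small atom like oxygen would give this bond a typical length for such transition states.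

Energies and structures stem from the neural network potential OrbMol v2. Gas-phase electronic energy is meant, measured from the two partners' complex, unless said otherwise. The calculation arrives at a barrier of 21.5 kcal/mol. The blind guess of 21.0 kcal/mol for the barrier lies 0.5 kcal/mol under the calculated value. The path began from a single starting conformer.

The saddle point has O9-C2-Br1 at 178° in the transition state. Bond orders (Wiberg) and charges were computed with GFN2-xTB. The two bonds that change as drawn show a bond order of 0.44 for O9-C2 at the saddle point and a bond order of 0.44 for C2-Br1. The bond from O9 to the ring has a bond order of 1.33 for C8-O9. The substrate has given up charge at the transition state, and the bromomethane has taken up charge at the saddle point.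

Bromomethane has a C2-Br1 distance of 1.95 Å at the reactant end of the path, and the saddle point has C2-Br1 at 2.52 Å at the transition state. The forecast of 2.40 Å for C2-Br1 is 0.12 Å shorter than the calculated value. The product has O9-C2 at 1.46 Å at the path's product end, and the saddle point has O9-C2 measuring 1.88 Å at the saddle. The forecast of 1.95 Å for O9-C2 is 0.07 Å longer than the calculated value. The potential aims to copy ωB97M-V in def2-TZVPD.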